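At the reactant end of the path stands a single ring of six atoms, `O=[S@:1]1[CH2:3][CH:7]=[CH:4][C@@H:9](c2cccc(F)c2)[O:8]1`. Walking round it from sulfur gives S1, C3, C7, C4, C9 and O8, and O8 is bonded back to S1. S1 also carries a second oxygen outside the ring. C3 is a methylene group, C9 bears one hydrogen and the fluorophenyl group, and C7-C4 is the double bond of the ring. As drawn, both S1 and C9 are stereocentres.

Setting the two sides of the arrow next to each other gives the step: `O=[S@:1]1[CH2:3][CH:7]=[CH:4][C@@H:9](c2cccc(F)c2)[O:8]1>>O=[S:1]=[O:8].Fc1cccc(/[CH:9]=[CH:4]/[CH:7]=[CH2:3])c1`. The step drawn here, read from left to right, is a retro-hetero-Diels-Alder loss of sulfur dioxide from a sultine to a diene.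

On the left of the arrow stands one molecule; on the right stand two, sulfur dioxide `O=[S:1]=[O:8]` and the diene `[CH2:3]=[CH:7]/[CH:4]=[CH:9]/c1cccc(F)c1`. Comparing the two sides atom by atom, two bonds break, C3-S1 and C9-O8. Those two cuts leave S1 with both its oxygens, O8 among them, and O8-S1 rises to a double bond. The four carbons C3, C7, C4 and C9 stay joined as a chain: C3-C7 rises to a double bond, C4-C9 rises to a double bond, and C7-C4 drops to a single bond. The fluorophenyl group stays on C9, at one terminus of the diene, and C3 becomes its methylene end.

The drawing settles which atoms change partners; the energies and the place of the saddle point remain open, and they need a convention. What follows is electronic energy at B3LYP-D3(BJ)/def2-SVP in the gas phase wherever nothing else is named, with each barrier counted from the minimum at the reactant end of the path. Bond orders are Wiberg bond orders in the IAO basis.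

How high is the climb from the ring to the saddle point? The calculation puts it at a 16.5 kcal/mol barrier in electronic energy above the minimum at the reactant end of the path at B3LYP-D3(BJ)/def2-SVP in the gas phase, with a 19.9 kcal/mol barrier in electronic energy above the minimum at the reactant end of the path at ωB97M-V/def2-TZVP//B3LYP-D3(BJ)/def2-SVP in the gas phase beside it.

Where does the transition state lie? The transition state comes at 40% of the stretch of the path in which the bonds change.

How far have the bond changes come there? Judged by how far the bond changes have come at the transition state, 52% on average (under 40% early, over 60% late), the transition state is central; the per cent of the stretch says where it lies on the way, which is another measure. The path runs in one stage.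

The bonds to read at that place are C3-S1 and C9-O8, the two that break. 40% into the stretch of the path in which the bonds change, the electronic energy at B3LYP-D3(BJ)/def2-SVP in the gas phase stands at 16.5 kcal/mol above the minimum at the reactant end of the path; C3-S1 is 2.18 Å long (bond order 0.47), C9-O8 is 1.97 Å long (0.40).

C3-S1 and C9-O8 remain the bonds to read beyond the saddle point. 99% into the stretch of the path in which the bonds change, the electronic energy at B3LYP-D3(BJ)/def2-SVP in the gas phase stands at 6.7 kcal/mol above the minimum at the reactant end of the path; C3-S1 is 2.77 Å long (bond order 0.09), C9-O8 is 2.58 Å long (0.05). The point at 99% of that stretch is not the path's end: its energy stands 2.3 kcal/mol above the minimum at the product end of the path. The step carries a reaction energy of 4.4 kcal/mol in electronic energy between the minima at the two ends of the path at B3LYP-D3(BJ)/def2-SVP in the gas phase.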